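In `Cc1cccc([C:6]#[N+:8][S-:3])c1.CS[C:2]#[CH:4]>>CS[c:2]1[s:3][n:8][c:6](-c2cccc(C)c2)[cH:4]1`, two bonds have to be made, C6-C4 and S3-C2. As drawn, from left to right, this step is a 1,3-dipolar cycloaddition of a nitrile sulfide to an alkyne. The nitrile sulfide `Cc1cccc([C:6]#[N+:8][S-:3])c1` has S3 bonded to N8 and N8 triply bonded to C6, with a formal positive charge on N8 and a formal negative charge on S3. C6 carries an aryl ring whose methyl group stands meta to the point of attachment. The alkyne `[CH:4]#[C:2]SC` is terminal, with a hydrogen on C4 and the sulfur of a methylsulfanyl group on C2. C6-C4 ties the aryl-bearing carbon to the hydrogen-bearing alkyne carbon, and S3-C2 ties the charged sulfur end to the other alkyne carbon. Nothing has to break outright: C6-N8 and C4-C2, each triple in the reactants, are ring bonds in the product. The drawing of the product carries no formal charge on N8 or S3. The product `CS[c:2]1[cH:4][c:6](-c2cccc(C)c2)[n:8][s:3]1` is an isothiazole, a five-membered ring of S3, N8, C6, C4 and C2, with the aryl group and the methylsulfanyl group on the two ring carbons flanking C4. The level is B3LYP-D3(BJ)/def2-SVP throughout, and the kind of energy is electronic; each barrier stands above the separated molecules; the structures are the gas-phase ones throughout, and a solvent model is laid on them in single-point calculations. This step has a barrier of 5.5 kcal/mol in the gas phase and one of 6.8 kcal/mol in a conductor-like polarizable continuum model of toluene; that makes a shift of +1.3 kcal/mol. Taking the 413 counted steps of the class together, eight of ten shifts lie from +1.0 kcal/mol to +2.0 kcal/mol, around a median of +1.3 kcal/mol; this step is one of the counted; it lies within that span. With a further step of the class in view, to get the barrier in the conductor-like model of toluene, add 1.3 kcal/mol to the one in the gas phase, plus or minus 0.7 kcal/mol (so far does the span reach from its median); such a margin leaves the continuum model's own error aside; more than half of the median shift is margin here (0.7 kcal/mol of 1.3 kcal/mol): the direction carries to a further step, the size much less so. For the step at hand, 5.5 kcal/mol plus 1.3 kcal/mol gives 6.8 kcal/mol, the very value computed in the conductor-like model of toluene, to the tenth; without the 1.3 kcal/mol of the rule the gap is 1.3 kcal/mol.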